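Which bonds change in this step, and how high is its barrier? Start with the groups on the reacting atoms, as drawn: `C/[N:6]=[C:8](\c1ccco1)[O:9][C:4](C)=O>>C[N:6]([C:8](c1ccco1)=[O:9])[C:4](C)=O`. The step drawn here, read from left to right, is a Mumm rearrangement. Take the reactant atom by atom. N6 bears a methyl group and is joined by a double bond to C8. C8 bears two further groups: a furan ring, bound through the ring carbon next to the ring oxygen, and O9. O9 links C8 to C4, and C4 is the carbon of an acetyl group, with a methyl group of its own and a doubly bonded oxygen. Now turn to the product, which is an imide. N6 there bears three carbon groups: the methyl group, the acetyl group through C4, and the furan carbonyl group through C8. To get there, C4 passes from O9 to N6: the new bond N6-C4 forms and O9-C4 breaks. In the same step, C8-N6 drops to a single bond and C8-O9 rises to a double bond. O9 is now the carbonyl oxygen on C8. One level serves throughout, B3LYP-D3(BJ)/def2-SVP, and the energies are electronic; every barrier is taken from the reactant at its lowest located minimum; nothing was optimised in a solvent model: the gas-phase geometries are kept, and the energy in such a model is computed on them as they are. The barrier of this step is 17.7 kcal/mol in a conductor-like polarizable continuum model of acetonitrile, 17.3 kcal/mol in the SMD (solvation model based on density) continuum model of acetonitrile; the shift with the change of model is -0.4 kcal/mol. With 155 steps of this class counted, this change of model moves the barrier by -0.5 kcal/mol in the median; -0.8 kcal/mol to -0.3 kcal/mol covers eight of ten steps; this step is one of the counted; it lies within that span. When a further step of the class is taken up, take 0.5 kcal/mol off its barrier in the conductor-like model of acetonitrile to estimate the one in the SMD model of acetonitrile, the margin being 0.3 kcal/mol (so far does the span reach from its median); the margin takes up the spread of the shift: how near a continuum model comes to a real solvent is another matter; more than half of the median shift is margin here (0.3 kcal/mol of 0.5 kcal/mol): the direction carries to a further step, the size much less so. For the step at hand, 17.7 kcal/mol less 0.5 kcal/mol gives 17.2 kcal/mol, and the calculation in the SMD model of acetonitrile has 17.3 kcal/mol; the two lie 0.1 kcal/mol apart, inside the margin; had nothing been taken off, 0.4 kcal/mol would lie between the two.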